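In the reaction as drawn, `c1coc(/[C:7](=[CH:6]\COC[CH:4]=[CH2:5])[CH:8]=[CH2:1])c1>>c1coc([C:7]2=[CH:8][CH2:1][CH2:5][C@H:4]3COC[C@@H:6]32)c1`, a furyl group sits on C7. C7 stands inside a chain of four carbons, C1, C8, C7 and C6, with double bonds at C8-C1 and C6-C7. C1 is a methylene end. C6 carries a methylene group that leads through an oxygen and a second methylene group to C4. C4 is double-bonded to C5, the other methylene end.

Two bonds form, C6-C4 and C1-C5. In the drawing, C7-C8 rises to a double bond, C6-C7 drops to a single bond, C8-C1 drops to a single bond and C4-C5 drops to a single bond. The product as drawn holds a six-membered carbon ring fused to a five-membered ring with the oxygen in it. The step drawn here, read from left to right, is an intramolecular Diels-Alder reaction.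

The forecaster reasoned that the furyl group would push orbital density toward C6. It reasoned that the short tether would hold C6 and C4 close, and it concluded that C6-C4 should change before C1-C5. The forecaster expected one concerted event through one transition state, with no intermediate. The forecaster expected that transition state to be central. The forecaster expected the tether to lower the barrier somewhat and the trans ring junction to raise it.

Energies and bond orders come in here. Here the level is B3LYP-D3(BJ)/def2-SVP in the gas phase, energies are told in electronic energy and a barrier is measured from the minimum at the reactant end of the path, save where something else is named. Bond orders are Wiberg bond orders in the IAO basis and charges are IAO charges. The atoms to watch are C6 and C4, then C1 and C5. 2% into the stretch of the path in which the bonds change, the electronic energy at B3LYP-D3(BJ)/def2-SVP in the gas phase stands at 9.4 kcal/mol above the minimum at the reactant end of the path; C6-C4 is 2.61 Å long (bond order 0.06), C1-C5 is 2.89 Å long (0.05).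

How many stages does the path have? The blind forecast that the path would run in one stage holds: the path runs in one stage.

Where on the way does the transition state lie? The transition state comes at 48% of the stretch of the path in which the bonds change. The blind forecast that the transition state would be central does not hold: early or late is judged here by the bond orders: on average the two forming bonds have come 34% of their way at the transition state (early under 40%, late over 60%), which makes it early; the place on the way, in per cent of the stretch, is a second measure.

How high does it stand? The calculation arrives at a barrier that comes to 23.8 kcal/mol above the minimum at the reactant end of the path, in electronic energy at ωB97M-V/def2-TZVP//B3LYP-D3(BJ)/def2-SVP in the gas phase. The path itself carries a barrier that comes to 17.9 kcal/mol above the minimum at the reactant end of the path, in electronic energy at B3LYP-D3(BJ)/def2-SVP in the gas phase. The blind forecast of 23.0 kcal/mol for the barrier in electronic energy above the minimum at the reactant end of the path at B3LYP-D3(BJ)/def2-SVP in the gas phase turned out 5.1 kcal/mol too high.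

Do C6-C4 and C1-C5 change together or one after the other? C6-C4 reaches half of its change at 57% of the stretch of the path in which the bonds change, and C1-C5 reaches half of its change at 58% of that stretch. The blind forecast that C6-C4 would change before C1-C5 along the path stays open: the calculation does not settle it.

Past the saddle point, C6-C4 and C1-C5 are again the bonds to read. 75% into the stretch of the path in which the bonds change, the electronic energy at B3LYP-D3(BJ)/def2-SVP in the gas phase stands at 2.8 kcal/mol above the minimum at the reactant end of the path; C6-C4 is 1.87 Å long (bond order 0.76), C1-C5 is 2.01 Å long (0.77). At 75% of that stretch the path is not yet at its end: the energy there lies 42.1 kcal/mol above the minimum at the product end of the path. The step carries a reaction energy of -39.3 kcal/mol between the minima at the two ends of the path, in electronic energy at B3LYP-D3(BJ)/def2-SVP in the gas phase.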